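The forecaster had before it the two drawn structures, the list of bonds that change, the method and the medium. It had no energy, no geometry and no bond order from the calculation. What can be read off the drawing is this. The reactant `C=[C:8]1[C-:4](N)[C@@H:7](C)[N@H+:5]1C` is a ring of four atoms, made up of C8, C4, C7 and N5. C4 carries a formal negative charge and an amino group. N5 carries a formal positive charge, a hydrogen and a methyl group. C7 carries a methyl group, and C8 carries a methylene group outside the ring. In the product `C=[C:8](/[C:4](N)=[CH:7]/C)[NH:5]C` the ring is open and no formal charges remain. N5-C7 breaks, and C4-C7 rises to a double bond.

The forecaster pictured the electron pair on C4 moving into the bond toward C7, and it pictured the pair of the breaking bond moving onto N5, where it would cancel the positive charge. It reasoned that the opening of a compressed ring, the cancelling of two opposite charges and the making of an open conjugated chain should all push the same way. A reaction with so much to release should, it argued, need only a small climb and should pass a transition state that still looks like the reactant. The forecaster judged the ammonium nitrogen to be an excellent leaving group and the carbanion a strong push, so it expected that the bond would have to stretch only a short way before the electron shift is committed. The substituents were thought to matter little to any of this.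

Now to what the calculation gives, beginning with the geometry. It finds an N5-C7 distance of 1.56 Å at the reactant end of the path and an N5-C7 distance of 1.80 Å at the transition state. The saddle point has a single imaginary frequency of 479i cm-1, and the path runs in one stage. For the electronic side a convention is needed: charges are IAO charges and bond orders are Wiberg bond orders in the IAO basis, at B3LYP-D3(BJ)/def2-SVP. At the saddle point the calculation finds N5-C7 with a bond order of 0.63 at the transition state and C4-C7 with a bond order of 1.16. The third ring bond on the list appears as C4-C8 with a bond order of 1.31. By the same count, N5-C7 has covered 28% of the way to its product bond order. The charges at the two ends of the breaking bond can be followed as well. The calculation puts N5 with a charge of -0.08 e at the reactant end of the path and C7 with a charge of 0.02 e. At the saddle point it puts N5 with a charge of -0.16 e at the transition state and C7 with a charge of 0.03 e.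

The energies need a convention too: unless something else is named, an energy here is an electronic energy at ωB97M-V/def2-TZVP on geometries from B3LYP-D3(BJ)/def2-SVP in the gas phase, and a barrier is counted from the minimum at the reactant end of the path. For the height of the climb, the calculation shows that the same saddle point gives a barrier in electronic energy above the minimum at the reactant end of the path in the gas phase of 6.0 kcal/mol at B3LYP-D3(BJ)/def2-SVP, 8.7 kcal/mol at M06-2X/def2-TZVP and 8.3 kcal/mol at ωB97M-V/def2-TZVP. Across the whole step it gives a reaction energy of -57.2 kcal/mol in electronic energy between the minima at the two ends of the path at ωB97M-V/def2-TZVP//B3LYP-D3(BJ)/def2-SVP in the gas phase.

There remain the three commitments, item by item. On the length of the breaking bond: the blind forecast of 1.95 Å for N5-C7 at the transition state came out 0.15 Å too long, which counts as a hit. On the place of the saddle point along the path: the blind forecast that the transition state would be early holds: this is an early transition state. On the barrier: the blind forecast of 8.0 kcal/mol for the barrier in electronic energy above the minimum at the reactant end of the path at ωB97M-V/def2-TZVP//B3LYP-D3(BJ)/def2-SVP in the gas phase came out 0.3 kcal/mol too low, which counts as a hit.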